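`[H]/[N:8]=[CH:4]\[CH2:1][CH:3](O)[OH:9]`

Study note, one molecule in, two out. On C3 sit two hydroxyl groups and a hydrogen, and one of those hydroxyl groups is O9-H9. Next to C3 stands the methylene C1, and beyond that the imine carbon C4, which carries one hydrogen and is double-bonded to N8, itself bearing one hydrogen. The step as drawn: `[H]/[N:8]=[CH:4]\[CH2:1][CH:3](O)[OH:9]>>O[CH:3]=[O:9].[NH2:8][CH:4]=[CH2:1]`. In this step, as in every member of its class, a hydrogen-nitrogen bond forms, a carbon-carbon bond breaks, a hydrogen-oxygen bond breaks, a carbon-carbon single bond becomes a double bond, a carbon-oxygen single bond becomes a double bond and a carbon-nitrogen double bond becomes a single bond; the members are steps that start from one molecule, all from a public data set and recomputed here. Membership goes by the changing bonds and by which of them share an atom, not by what else the molecule bears; the largest member has 10 non-hydrogen atoms. The start is one open chain, `[H]/[N:8]=[CH:4]\[CH2:1][CH:3](O)[OH:9]`, and it comes apart into `[O:9]=[CH:3]O` and `[CH2:1]=[CH:4][NH2:8]`. H9 leaves O9 and lands on N8, so O9-H9 breaks and N8-H9 forms. C3-C1 breaks in the same step, which parts the chain between the carbon with the two oxygens and the methylene. C3-O9 rises to a double bond, C1-C4 rises to a double bond and C4-N8 drops to a single bond. At the saddle point the reacting atoms H9, O9, C3, C1, C4 and N8 form a ring of six atoms. In the products, C3 bears the carbonyl oxygen O9 beside a hydroxyl group and a hydrogen, which makes formic acid. C1 is now a terminal methylene, and N8 bears two hydrogens as an amino group on C4, which makes vinylamine. On geometries from B3LYP-D3(BJ)/def2-SVP throughout: electronic energies in the gas phase, with barriers from the minimum at the reactant end of the path. From B3LYP-D3(BJ)/def2-SVP to ωB97M-V/def2-TZVP this step's barrier goes from 28.9 kcal/mol to 36.3 kcal/mol: by +7.4 kcal/mol. The 31 steps of its class computed alike show +5.1 kcal/mol in the median for that change, eight of ten between +3.4 kcal/mol and +7.3 kcal/mol: this step lies over the upper end of that span. The rule to carry over to a next step of this class computed alike: barrier at B3LYP-D3(BJ)/def2-SVP plus the class's median gives the barrier at ωB97M-V/def2-TZVP, within 2.2 kcal/mol for eight of ten or more of the steps counted. This step's own two misses: 7.4 kcal/mol with nothing added, 2.3 kcal/mol with the median added (34.0 kcal/mol against 36.3 kcal/mol); the second is outside the allowance. This step belongs to the 31 steps counted.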